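Start with what the drawing gives. On the ketene side, `O=[C:1]=[CH:6]Cl`, the end carbon C6 carries a chlorine and a hydrogen, and the central carbon C1 is doubly bonded to C6 on one side and to an oxygen on the other. That outer oxygen has no label, and it stays on C1 as a carbonyl oxygen in the product. On the aldehyde side, `CC(C)OC[CH:8]=[O:4]`, the formyl carbon C8 carries a hydrogen and is doubly bonded to the formyl oxygen O4. Next to C8 stands a methylene carbon, and that methylene is bound to an ether oxygen that carries an isopropyl group. So the ether oxygen stands one carbon removed from C8.

The two molecules join across their double bonds. C6-C8 forms, joining the ketene's end carbon to the formyl carbon, and C1-O4 forms, joining the central ketene carbon to the formyl oxygen. In the same step C6-C1 drops to a single bond and C8-O4 drops to a single bond.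

The product is a lactone with a four-membered ring. Its labelled structure is `CC(C)OC[C@H:8]1[C@@H:6](Cl)[C:1](=O)[O:4]1`. Going round the ring from the carbonyl carbon C1, one meets C6, then C8, then O4, and O4 is bound back to C1. Every group stays on the atom that brought it: the chlorine and the hydrogen on C6, now the ring carbon next to the carbonyl, and the hydrogen and the side chain on C8, now the ring carbon bound to O4. The methylene, the ether oxygen and the isopropyl group all stand outside the ring, as that side chain on C8. As drawn, C6 and C8 are both stereocentres in the product.

For this reaction's class there is a card, counted over 30 reactions that we computed ourselves; as drawn, each is a [2+2] cycloaddition of a ketene with a carbonyl compound to a beta-lactone, and each has a path that joins its two ends; all of them pair a monosubstituted ketene with an aliphatic aldehyde, vary in the group on the ketene's end carbon and in the group on the methylene carbon beside the formyl group, and have a halogen and a group bound through O, N, S or Se as their varied groups. A barrier counts from the separated molecules; all energies are electronic, at ωB97M-V/def2-TZVP//B3LYP-D3(BJ)/def2-SVP in the gas phase. From 10.9 kcal/mol to 19.7 kcal/mol run the middle eight tenths of the card's barriers; the median of all is 16.5 kcal/mol. How far such an estimate carries, the members show: left out in turn and given the median of the others, they are missed by 3.2 kcal/mol on the mean; for 40% of them the estimate lies within two kcal/mol. The card's estimate for this reaction, made without it, comes to 16.2 kcal/mol. Computed for this reaction itself, the barrier is 23.2 kcal/mol. This barrier lies over the upper end of the span in which eight of ten of the card's barriers lie. At 7.0 kcal/mol too low, the estimate's miss is larger than the card's mean error of 3.2 kcal/mol. At the saddle point, for C6-C8 eight of ten of the card's reactions have 2.22 Å to 2.50 Å, the card estimates 2.35 Å, and the calculation gives 2.51 Å; for C1-O4 eight of ten of the card's reactions have 1.63 Å to 1.90 Å, the card estimates 1.79 Å, and the calculation gives 1.55 Å. Judged by how far the bond changes have come, the transition state is central.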